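`CC(C)/[CH:5]=[S+:8]/[O-:7].c1cc([CH:9]=[CH2:4])cs1`

Five atoms, one ring: C5, S8, O7, C9 and C4. That ring is what I watch. I write the step out: `CC(C)/[CH:5]=[S+:8]/[O-:7].c1cc([CH:9]=[CH2:4])cs1>>CC(C)[C@@H:5]1[S:8][O:7][C@H:9](c2ccsc2)[CH2:4]1`. Now the left side. In `CC(C)/[CH:5]=[S+:8]/[O-:7]`, C5 carries the isopropyl group, one hydrogen and a double bond to S8. S8 bears the positive charge. O7 bears the negative charge. In `c1cc([CH:9]=[CH2:4])cs1`, C9 carries the thiophene ring and C4 is the methylene end of the double bond. Now the right side. In `CC(C)[C@@H:5]1[S:8][O:7][C@H:9](c2ccsc2)[CH2:4]1`, C5 is joined to C4, C4 to C9, C9 to O7, O7 to S8, and S8 back to C5. The ring is closed, and neither S8 nor O7 carries a formal charge. C5 and C9 are the two stereocentres. The isopropyl group stays on C5. The thiophene ring stays on C9, outside the new ring.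

The step drawn here, read from left to right, is a 1,3-dipolar cycloaddition of a sulfine (a thiocarbonyl oxide) to an alkene.

I count what must change. Two bonds form: C5-C4 and O7-C9. C5-S8 drops to a single bond. C4-C9 drops to a single bond. That is my map of the drawn changes, and I commit to it. The transition state is endo. Before I walk the path I fix my terms: energies are given in electronic energy at B3LYP-D3(BJ)/def2-SVP in the gas phase, unless something else is named, and a barrier is counted from the complex of the two partners. By bond order is meant the Wiberg bond order in the IAO basis.

Now I walk the path from the reactant end. Where does the transition state lie? The transition state comes at 33% of the stretch of the path in which the bonds change. The atoms to watch there are C5, C4, O7 and C9. 33% into the stretch of the path in which the bonds change, the electronic energy at B3LYP-D3(BJ)/def2-SVP in the gas phase stands at 12.0 kcal/mol above the complex of the two partners; C5-C4 is 2.11 Å long (bond order 0.45), O7-C9 is 2.64 Å long (0.14). The climb to that saddle point comes out as a 12.0 kcal/mol barrier in electronic energy above the complex of the two partners at B3LYP-D3(BJ)/def2-SVP in the gas phase. Beside it stands a 19.9 kcal/mol barrier in electronic energy above the complex of the two partners at ωB97M-V/def2-TZVP//B3LYP-D3(BJ)/def2-SVP in the gas phase.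

Which of the two new bonds has come further at the transition state? C5-C4 is further along than O7-C9 at the transition state. How far have the bond changes come on the whole? Judged by how far the bond changes have come at the transition state, 30% on average (under 40% early, over 60% late), the transition state is early; the per cent of the stretch says where it lies on the way, which is another measure. Do C5-C4 and O7-C9 change together or one after the other? Along the path O7-C9 lags behind C5-C4. At which points of the path is each of them half changed? C5-C4 is half changed at 35% of the stretch of the path in which the bonds change, and O7-C9 is half changed at 76% of that stretch. I note the shape of the path as a whole: the path runs in two stages through a single transition state, with no minimum between them.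

I go on to O7 and C9 once more, with C5 and C4 beside them. 99% into the stretch of the path in which the bonds change, the electronic energy at B3LYP-D3(BJ)/def2-SVP in the gas phase stands at 20.2 kcal/mol below the complex of the two partners; C5-C4 is 1.55 Å long (bond order 0.99), O7-C9 is 1.59 Å long (0.83). The point at 99% of that stretch is not the path's end: its energy stands 10.5 kcal/mol above the minimum at the product end of the path. The calculation gives a -30.7 kcal/mol reaction energy in electronic energy between the minima at the two ends of the path at B3LYP-D3(BJ)/def2-SVP in the gas phase. A basis as small as def2-SVP describes oxidised sulfur poorly. B3LYP-D3(BJ)/def2-SVP puts this step's reaction energy too low: on the same geometries ωB97M-V/def2-TZVP gives -26.5 kcal/mol.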